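`Cc1c([C:1](C)=[O:4])cc2cccn2c1C(=O)c1ccccc1.[FeH2:3]<-1<-2(<-[NH:8](CC[P:6]2(C(C)C)C(C)C)CC[P:5]1(C(C)C)C(C)C)<-[C-]#[O+]`

Hydrogens H3a and H3b sit on Fe3, beside the other ligands. I write the whole step down: `Cc1c([C:1](C)=[O:4])cc2cccn2c1C(=O)c1ccccc1.[FeH2:3]<-1<-2(<-[NH:8](CC[P:6]2(C(C)C)C(C)C)CC[P:5]1(C(C)C)C(C)C)<-[C-]#[O+]>>Cc1c([C@@H:1](C)[O-:4])cc2cccn2c1C(=O)c1ccccc1.[FeH+:3]<-1<-2(<-[C-]#[O+])<-[P:6](C(C)C)(CC[NH:8]2CC[P:5]1(C(C)C)C(C)C)C(C)C`. The origin of both geometries and energies is a neural network potential named OrbMol v2. The ligands of Fe3 at the start include carbon monoxide and an amine pincer with two diisopropylphosphino arms. Ethane bridges link N8 to P5 and to P6, and each bridge closes a five-membered ring through Fe3. N8 also carries H8. In the drawing an arrow marks a bond for which the ligand gives both electrons.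

Now the organic partner. A six-membered ring shares a ring nitrogen and a carbon with a five-membered ring. The six-membered ring carries a methyl group, a benzoyl group and an acetyl group. In that acetyl group C1 is bonded to O4 and to a methyl group. By the drawing, C1-H3b forms, and Fe3-H3b breaks. On the end side of the drawing, O4 carries a negative charge and Fe3 a positive one, and C1 has become a stereocentre. What happens here is a hydride transfer from iron to a carbonyl carbon, which gives an ion pair.

The drawing leaves me with questions. Are the partners apart when the step begins? What spin do I give the iron? How far has H3b travelled at the top of the climb? Does it leave Fe3 entirely? And what does H8 do?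

I take the first point. The two drawn molecules lie together as a single complex at the start. The complex was taken as a singlet throughout. Bond lengths at the start and the end are left out, as too few were checked.

Next I read the crossing, starting with the travelling hydrogen. C1-H3b is 1.62 Å in the transition structure, and at the saddle point Fe3-H3b reads 1.67 Å. Then I look at the atoms around it. O4···H8 is 1.80 Å at the saddle point, and N8-H8 stands at 1.03 Å in the transition structure. O4-C1 is 1.26 Å at the saddle. Then I check the groups that stay on the iron. Fe3-N8 comes to 2.07 Å at the saddle, and at the transition state Fe3-P5 measures 2.21 Å. Fe3-P6 comes to 2.21 Å at the transition state, and at the transition state Fe3-H3a reads 1.54 Å.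

I walk on to the last point. At the end H3b still bridges to Fe3, although the drawing gives no bond. H8 stays on N8, and at the end it holds O4 in an ion pair, and its own move was not followed.

Now I want the energies. OrbMol v2 aims to copy ωB97M-V/def2-TZVPD, and a small network taught at this level on like steps corrected the electronic energies. I write them down in order. Numbers mean gas-phase electronic energy, counted from the first minimum. This step carries a barrier that comes to 7.7 kcal/mol. One conformer and arrangement of the partners was followed, and a lower one may exist. I go on to the balance of the step. The end lies 4.1 kcal/mol above the start, and I note 3.6 kcal/mol for the reverse step. One last item goes in my notes. The electronic energies include no zero-point energy, and a hydrogen moves in this step.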